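`C=C[C:8]#[N+:2][O-:6].CCS(=O)(=O)[C:4]#[N:7]>>C=C[c:8]1[n:2][o:6][c:4](S(=O)(=O)CC)[n:7]1`

`FC(F)(F)[C:8]#[N+:2][O-:6].CCS(=O)(=O)[C:4]#[N:7]>>CCS(=O)(=O)[c:4]1[o:6][n:2][c:8](C(F)(F)F)[n:7]1`

One class holds both reactions shown: taken from left to right as drawn, either one is a 1,3-dipolar cycloaddition of a nitrile oxide to a cyano group.

Same in both, the vinyl member and the trifluoromethyl member: the second molecule on the left-hand side, an ethylsulfonyl group on C4, with C4 triply bonded to N7. Beside it on the left-hand side stands the nitrile oxide, the chain C8, N2, O6, with C8 triply bonded to N2, a formal plus charge on N2 and a formal minus charge on O6. The right-hand side is a single molecule in each member, with a five-membered ring running C8, N2, O6, C4, N7 and closing back on C8. New on the right: C8-N7 forms, and O6-C4 forms. Note to self: no two atoms bonded on the left-hand side are unbonded on the right-hand side. What's gone is the triple bonds: C8-N2 and N7-C4 are triple on the left-hand side and ring bonds on the right-hand side. The formal charges on N2 and O6 are gone too. The one changed group: a vinyl group in the vinyl member, a trifluoromethyl group in the trifluoromethyl member. On each side it sits directly on C8, one of the atoms whose bonds change.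

Right-hand side less left-hand side, taken between the separate, relaxed molecules of the two sides: that is either member's reaction energy; the level B3LYP-D3(BJ)/def2-SVP and electronic energy are common to the four reaction energies; which member has the lower, that is the more negative, reaction energy is said only for differences above 1.0 kcal/mol; the four numbers rest on the structures optimised in the gas phase. Taken in the gas phase, the reaction energy is -58.7 kcal/mol in the vinyl member's case and -59.8 kcal/mol in the trifluoromethyl member's; the two differ by 1.1 kcal/mol, with the trifluoromethyl member the lower. The vinyl member's reaction energy in a conductor-like polarizable continuum model of acetonitrile amounts to -55.8 kcal/mol, the trifluoromethyl member's to -57.8 kcal/mol: the trifluoromethyl member is lower in reaction energy by 2.0 kcal/mol. Subtracting the vinyl member's reaction energy from the trifluoromethyl member's gives the energy of a formal exchange: the trifluoromethyl member's reaction forwards, the vinyl member's backwards. The shifts from the gas phase to the conductor-like model of acetonitrile are +2.9 kcal/mol (the vinyl member) and +2.0 kcal/mol (the trifluoromethyl member); that takes the difference from -1.1 kcal/mol to -2.0 kcal/mol: a change of 0.9 kcal/mol. Within the class (60 counted pairs from 45 reactions), one reaction energy shifts by 3.8 kcal/mol and a pair's difference by 0.8 kcal/mol (median sizes); in eight pairs out of ten the difference changes by 1.1 kcal/mol at most; a lower member can be named in the gas phase in 39 pairs: in the conductor-like model of acetonitrile the same member is lower in 35, the other in none, and the call is too close in 4; this pair was itself counted for the class. On a further pair from this class, carry the difference in the gas phase over unchanged; eight times out of ten the difference in the conductor-like model of acetonitrile lies within 1.1 kcal/mol of that; in 35 of the 39 ranked pairs the lower member stays the same; single reaction energies are shifted at least twice as much, 3.8 kcal/mol against 0.8 kcal/mol in the median; the accuracy of the continuum model is not what these counts test. The rule, applied to this pair, misses by 0.9 kcal/mol, within the 1.1 kcal/mol allowed; the trifluoromethyl member stays the lower member, in the gas phase and in the conductor-like model of acetonitrile.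

How often such an estimate holds was counted on some computed cases of the class; for further cases it may hold less often.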